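In `C[C:7]1(C)[O:1][CH:3]=[C:6]1C1OCCO1>>C[C:7](C)=[C:6](C1OCCO1)[CH:3]=[O:1]` one bond has to break, O1-C7, and no bond is drawn as forming. The four-membered ring of the reactant holds O1, C3, C6 and C7. C7 carries two methyl groups, C3 carries one hydrogen, and C6 carries a five-membered ring with two oxygen atoms. In the reactant as drawn, O1 and C3 are joined by a single bond, C3 and C6 by a double bond, and C6 and C7 by a single bond. In the open chain of the product, O1-C3 rises to a double bond, C6-C7 rises to a double bond and C3-C6 drops to a single bond. C3 ends up as the carbon of an aldehyde group, and C7 keeps both methyl groups.

The step drawn here, read from left to right, is a four-electron ring opening of a 2H-oxete.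

The saddle point and the minima on both sides were optimised at B3LYP-D3(BJ)/def2-SVP in gas phase, and every other level named below is a single point on those structures. How high is the saddle point above the reactant, what is the energy of reaction, and how far do these numbers differ from one level to another?

Energies are given in electronic energy at B3LYP-D3(BJ)/def2-SVP in the gas phase and a barrier is counted from the reactant at its lowest located minimum, unless something else is named. Breaking O1-C7 along this path takes a barrier of 23.1 kcal/mol at B3LYP-D3(BJ)/def2-SVP in the gas phase, in electronic energy, above the reactant at its lowest located minimum. A first single point yields a barrier of 22.5 kcal/mol at B3LYP-D3(BJ)/6-31G(d)//B3LYP-D3(BJ)/def2-SVP in the gas phase, in electronic energy, above the reactant at its lowest located minimum. The second yields a barrier of 21.2 kcal/mol at B3LYP-D3(BJ)/def2-TZVP//B3LYP-D3(BJ)/def2-SVP in the gas phase, in electronic energy, above the reactant at its lowest located minimum. The third shows a barrier of 30.9 kcal/mol at M06-2X/6-31G(d)//B3LYP-D3(BJ)/def2-SVP in the gas phase, in electronic energy, above the reactant at its lowest located minimum. The fourth shows a barrier of 29.6 kcal/mol at M06-2X/def2-TZVP//B3LYP-D3(BJ)/def2-SVP in the gas phase, in electronic energy, above the reactant at its lowest located minimum.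

Now the reaction energies, in the same order of levels. The open product, set against the ring, comes with a reaction energy of -22.5 kcal/mol at B3LYP-D3(BJ)/def2-SVP in the gas phase, in electronic energy, between the reactant and the product, each at its lowest located minimum. The first single point assigns the step a reaction energy of -22.6 kcal/mol at B3LYP-D3(BJ)/6-31G(d)//B3LYP-D3(BJ)/def2-SVP in the gas phase, in electronic energy, between the reactant and the product, each at its lowest located minimum. The second assigns it a reaction energy of -23.1 kcal/mol at B3LYP-D3(BJ)/def2-TZVP//B3LYP-D3(BJ)/def2-SVP in the gas phase, in electronic energy, between the reactant and the product, each at its lowest located minimum. The third yields a reaction energy of -19.0 kcal/mol at M06-2X/6-31G(d)//B3LYP-D3(BJ)/def2-SVP in the gas phase, in electronic energy, between the reactant and the product, each at its lowest located minimum. The fourth yields a reaction energy of -18.9 kcal/mol at M06-2X/def2-TZVP//B3LYP-D3(BJ)/def2-SVP in the gas phase, in electronic energy, between the reactant and the product, each at its lowest located minimum.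

Now the shifts, again in the same order. For the first, from B3LYP-D3(BJ)/def2-SVP to B3LYP-D3(BJ)/6-31G(d)//B3LYP-D3(BJ)/def2-SVP the barrier, counted from the reactant at its lowest located minimum, moves by 0.6 kcal/mol: the two values count as about the same; both barriers are in electronic energy in the gas phase. For the second, from B3LYP-D3(BJ)/def2-SVP to B3LYP-D3(BJ)/def2-TZVP//B3LYP-D3(BJ)/def2-SVP the barrier, counted from the reactant at its lowest located minimum, falls by 1.9 kcal/mol; both barriers are in electronic energy in the gas phase. For the third, from B3LYP-D3(BJ)/def2-SVP to M06-2X/6-31G(d)//B3LYP-D3(BJ)/def2-SVP the barrier, counted from the reactant at its lowest located minimum, rises by 7.8 kcal/mol; both barriers are in electronic energy in the gas phase. For the fourth, from B3LYP-D3(BJ)/def2-SVP to M06-2X/def2-TZVP//B3LYP-D3(BJ)/def2-SVP the barrier, counted from the reactant at its lowest located minimum, rises by 6.5 kcal/mol; both barriers are in electronic energy in the gas phase.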